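`C1CCC([NH2+:8][BH3-:5])C1.O=[C:7]=[O:2]`

I look at the atoms that will react. N8 carries a cyclopentyl ring, H8, a second hydrogen and B5. B5 carries H5 and two further hydrogens. N8 bears a formal plus charge and B5 a formal minus charge. The partner is carbon dioxide, with C7 bonded to O2 and to a second oxygen. I write the step down: `C1CCC([NH2+:8][BH3-:5])C1.O=[C:7]=[O:2]>>C1CCC([NH:8][BH2:5])C1.O=[CH:7][OH:2]`. As drawn, from left to right, this step is a transfer of two hydrogens from an amine borane to carbon dioxide. Two bonds form, H8-O2 and H5-C7. Two bonds break, H8-N8 and B5-H5.

Now the expectations from these structures. The forecaster reasoned that H5 would leave negative boron as a hydride and go to C7. It reasoned that H8 would leave positive nitrogen as a proton and go to O2. It thought each transfer would help the other. The forecaster judged carbon dioxide a poor hydride acceptor because its linear carbon would have to bend. It concluded that this bending would set the height of the barrier.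

The overall energy comes next. The forecaster reasoned that the amine borane side would release energy because a boron-nitrogen double bond would form. Adding the two hydrogens to carbon dioxide should cost energy. The forecaster expected the borane side to outweigh that cost. The whole step should end downhill.

Now I need an energy, and a convention comes with it: barriers are counted from the separated molecules; unless something else is named they are given in electronic energy, in the gas phase, at ωB97M-V/def2-TZVP//B3LYP-D3(BJ)/def2-SVP. The calculation arrives at a 21.9 kcal/mol barrier in electronic energy above the separated molecules at ωB97M-V/def2-TZVP//B3LYP-D3(BJ)/def2-SVP in the gas phase. The blind forecast of 29.0 kcal/mol for the barrier in electronic energy above the separated molecules at ωB97M-V/def2-TZVP//B3LYP-D3(BJ)/def2-SVP in the gas phase came out 7.1 kcal/mol too high.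

I move on. I now have a 20.2 kcal/mol barrier in electronic energy with zero-point energy above the separated molecules at ωB97M-V/def2-TZVP//B3LYP-D3(BJ)/def2-SVP in the gas phase.

Enthalpy is my next stop. The enthalpy of activation is the enthalpy difference between the saddle point and the starting molecules, with zero-point energy, thermal motion and the pressure-volume term included. The saddle point stands at a 19.5 kcal/mol barrier in enthalpy above the separated molecules at ωB97M-V/def2-TZVP//B3LYP-D3(BJ)/def2-SVP in the gas phase.

Free energy follows, with plain harmonic modes to start. That treatment yields a 30.5 kcal/mol barrier in free energy (harmonic, 1 atm) above the separated molecules at ωB97M-V/def2-TZVP//B3LYP-D3(BJ)/def2-SVP in the gas phase. I switch the treatment of the low modes. The calculation then has a 30.9 kcal/mol barrier in free energy (low modes after Grimme, 1 atm) above the separated molecules at ωB97M-V/def2-TZVP//B3LYP-D3(BJ)/def2-SVP in the gas phase.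

The standard state is my final variable. The two treatments stand at a 28.7 kcal/mol barrier in free energy (harmonic, 1 M) above the separated molecules at ωB97M-V/def2-TZVP//B3LYP-D3(BJ)/def2-SVP in the gas phase and at a 29.0 kcal/mol barrier in free energy (low modes after Grimme, 1 M) above the separated molecules at ωB97M-V/def2-TZVP//B3LYP-D3(BJ)/def2-SVP in the gas phase.

I turn to where the step leads. The separated molecules show a -0.3 kcal/mol reaction energy in electronic energy between the separate, relaxed molecules of the two sides at ωB97M-V/def2-TZVP//B3LYP-D3(BJ)/def2-SVP in the gas phase. The blind forecast of -4.0 kcal/mol for the reaction energy in electronic energy between the separate, relaxed molecules of the two sides at ωB97M-V/def2-TZVP//B3LYP-D3(BJ)/def2-SVP in the gas phase came out 3.7 kcal/mol too low. The path shows a 4.6 kcal/mol reaction energy in electronic energy between the minima at the two ends of the path at ωB97M-V/def2-TZVP//B3LYP-D3(BJ)/def2-SVP in the gas phase. The geometry level shows a 3.6 kcal/mol reaction energy in electronic energy between the minima at the two ends of the path at B3LYP-D3(BJ)/def2-SVP in the gas phase.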